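How high is the barrier of this ring closure, when one saddle point can be quoted as several different numbers?

Start with the drawing, `CC(C)(C)[C:4]([CH+][C:2](C)=[CH2:1])=[CH2:5]>>CC(C)(C)[C:4]1=C[C+:2](C)[CH2:1][CH2:5]1`. C4 carries a tert-butyl group and C2 carries a methyl group, and each of these two carbons also holds a methylene end, C5 on C4 and C1 on C2. Between C2 and C4 stands one carbon with a single hydrogen, and that carbon bears the positive charge as drawn. On the right, the charge stands on C2. C1-C5 forms, C1-C2 drops to a single bond, C4-C5 drops to a single bond, and the bond from C4 to the carbon with the single hydrogen rises to a double bond. The product holds a five-membered ring.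

The step drawn here, read from left to right, is a 4 pi electrocyclic ring closure of a pentadienyl cation.

What is open, then? How high does the saddle point stand above the reactant? Does that height stay put from one kind of energy to the next? And what happens to it on another level of theory with the same geometries?

Any answer needs a convention, so let us fix one: the level is ωB97M-V/def2-TZVP//B3LYP-D3(BJ)/def2-SVP in the gas phase and the energies are given in electronic energy, unless something else is named; a barrier is counted from the reactant at its lowest located minimum. The calculation assigns the step a barrier of 1.4 kcal/mol in electronic energy above the reactant at its lowest located minimum at ωB97M-V/def2-TZVP//B3LYP-D3(BJ)/def2-SVP in the gas phase.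

Now we walk through the other kinds of energy, one at a time. Zero-point energy comes in next, and the step then shows a barrier of 0.5 kcal/mol in electronic energy with zero-point energy above the reactant at its lowest located minimum at ωB97M-V/def2-TZVP//B3LYP-D3(BJ)/def2-SVP in the gas phase. Enthalpy is the next kind, and here the step has a barrier of 0.2 kcal/mol in enthalpy above the reactant at its lowest located minimum at ωB97M-V/def2-TZVP//B3LYP-D3(BJ)/def2-SVP in the gas phase. Free energy comes after that, with a barrier of 0.7 kcal/mol in free energy (harmonic, 1 atm) above the reactant at its lowest located minimum at ωB97M-V/def2-TZVP//B3LYP-D3(BJ)/def2-SVP in the gas phase.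

Next come the low modes. The treatment after Grimme places each vibration's entropy between that of a harmonic oscillator and that of a free rotor, closer to the rotor the softer the vibration, and it leaves zero-point energy and enthalpy harmonic. Treated that way, the step carries a barrier of 0.7 kcal/mol in free energy (low modes after Grimme, 1 atm) above the reactant at its lowest located minimum at ωB97M-V/def2-TZVP//B3LYP-D3(BJ)/def2-SVP in the gas phase.

The standard state is the remaining setting. The harmonic treatment now gives a barrier of 0.7 kcal/mol in free energy (harmonic, 1 M) above the reactant at its lowest located minimum at ωB97M-V/def2-TZVP//B3LYP-D3(BJ)/def2-SVP in the gas phase. The treatment of the low modes gives a barrier of 0.7 kcal/mol in free energy (low modes after Grimme, 1 M) above the reactant at its lowest located minimum at ωB97M-V/def2-TZVP//B3LYP-D3(BJ)/def2-SVP in the gas phase.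

Now keep the geometries and change the level, and the barrier in electronic energy above the reactant at its lowest located minimum in the gas phase, always with the saddle point and the minima on both sides as optimised at B3LYP-D3(BJ)/def2-SVP, comes to 2.5 kcal/mol at B3LYP-D3(BJ)/def2-SVP, 1.1 kcal/mol at PBE0-D3(BJ)/def2-TZVP, 2.1 kcal/mol at ωB97X-D/def2-SVP, 2.1 kcal/mol at ωB97X-D/def2-TZVP and 1.4 kcal/mol at ωB97M-V/def2-TZVP. Set against the level that made the geometries, in electronic energy in the gas phase, the change from B3LYP-D3(BJ)/def2-SVP to PBE0-D3(BJ)/def2-TZVP//B3LYP-D3(BJ)/def2-SVP lowers the barrier, counted from the reactant at its lowest located minimum, by 1.4 kcal/mol. The next comparison runs the same way: in electronic energy in the gas phase, the change from B3LYP-D3(BJ)/def2-SVP to ωB97X-D/def2-SVP//B3LYP-D3(BJ)/def2-SVP moves the barrier, counted from the reactant at its lowest located minimum, by 0.4 kcal/mol, which counts as about the same. The last one is this: in electronic energy in the gas phase, the change from B3LYP-D3(BJ)/def2-SVP to ωB97X-D/def2-TZVP//B3LYP-D3(BJ)/def2-SVP moves the barrier, counted from the reactant at its lowest located minimum, by 0.4 kcal/mol, which counts as about the same.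

Where does the step lead?

This step shows a reaction energy in electronic energy between the minima at the two ends of the path at B3LYP-D3(BJ)/def2-SVP in the gas phase that comes to -41.1 kcal/mol.

The ring closure has a reaction energy in electronic energy between the minima at the two ends of the path at ωB97M-V/def2-TZVP//B3LYP-D3(BJ)/def2-SVP in the gas phase that comes to -44.3 kcal/mol.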